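`C[C:4]#[N+:5][O-:3].CC(=O)/[CH:7]=[CH:6]/Cl`

I begin with the ring in which the bonds change. Five atoms make it: C4, N5 and O3 from `C[C:4]#[N+:5][O-:3]`, then C7 and C6 from the other molecule. C4 joins C7. O3 joins C6. Those are the two new bonds. C7-C6 drops to a single bond, and C4-N5 drops to a double bond.

Now the change. One reaction takes `CC(=O)/[CH:7]=[CH:6]/Cl`: that is the chloro member. The other takes `CC(=O)/[CH:7]=[CH:6]/C(F)(F)F`: that is the trifluoromethyl member. C7 carries the same acetyl group in both. Only the group on C6 differs. I place it exactly: C6 is a reacting atom, and it takes the new bond O3-C6. The change sits directly on an atom that gains a bond.

Three things are open. How high is the barrier for each group? How evenly do the two new bonds change at the transition state? What charge sits on the atoms of O3-C6? I take them in turn.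

The barrier comes now. I fix the convention: what follows is electronic energy at ωB97M-V/def2-TZVP on geometries from B3LYP-D3(BJ)/def2-SVP in the gas phase wherever nothing else is named, with each barrier counted from the separated molecules. With the group on C6 swapped, from the trifluoromethyl member to the chloro member the barrier in electronic energy above the separated molecules at ωB97M-V/def2-TZVP//B3LYP-D3(BJ)/def2-SVP in the gas phase goes up by 2.5 kcal/mol, from 7.9 kcal/mol to 10.4 kcal/mol.

Next, each transition state. I need bond progress and charges here, and the charges are IAO charges and the bond orders are of Wiberg's kind, in the IAO basis, at B3LYP-D3(BJ)/def2-SVP. Where on the path do these saddle points stand? The transition state is early in both members.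

I go to O3-C6 now, the bond that closes on the changed carbon. How does it stand against C4-C7 in the trifluoromethyl member? C4-C7 and O3-C6 are about equally far along at the transition state of the trifluoromethyl member. How evenly do the bonds change in each member? The synchronicity at the transition state of the trifluoromethyl member, 0.98, is larger than that at the transition state of the chloro member, 0.90.

Then the rest of the reacting atoms, C4 and C7, and the mean progress of the two new bonds. The two members are about the same in the mean share of their change in bond order that the two forming bonds have made, the charge on C4 and the charge on C7, all at the transition state.

I turn to the atoms of the closing bond. O3 comes now. The charge on O3 at the transition state of the trifluoromethyl member, -0.30 e, is more positive than that at the transition state of the chloro member, -0.33 e. C6 is next, the atom that holds the group. The charge on C6 at the transition state of the trifluoromethyl member, -0.14 e, is more negative than that at the transition state of the chloro member, -0.10 e.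

The product keeps the ring of five atoms, with the group still on C6. Where does each step end? The reaction energy in electronic energy between the separate, relaxed molecules of the two sides at ωB97M-V/def2-TZVP//B3LYP-D3(BJ)/def2-SVP in the gas phase for the trifluoromethyl member, -47.9 kcal/mol, and that for the chloro member, -48.8 kcal/mol, are about the same.

One more question: how far does the effect hang on the level? The barrier in electronic energy above the separated molecules at B3LYP-D3(BJ)/def2-SVP in the gas phase for the chloro member, 6.6 kcal/mol, is higher than that for the trifluoromethyl member, 3.8 kcal/mol.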